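I start with what is drawn. In `[CH2:7]=[S+:3][O-:8]` the methylene end C7 is bonded to S3, and S3 carries O8, with a formal plus on sulfur and a formal minus on oxygen. In `[CH:5]1=[CH:6]CCC1` the double bond C6-C5 lies in a five-membered ring, and each of its two carbons bears one hydrogen and a ring methylene neighbour. No other group stands on the reacting atoms.

Now the changes. Two bonds form, C7-C6 and O8-C5. C7-S3 drops to a single bond, and C6-C5 drops to a single bond. The reacting atoms form a ring of five atoms, exo. The product `C1C[C@H:6]2[CH2:7][S:3][O:8][C@H:5]2C1` has two five-membered rings sharing the C6-C5 bond.

What should this cost? The forecaster reasoned that the ring alkene offered no strong electronic push. The barrier would be set mostly by the cost of distorting both partners. One would expect the step to trade two pi bonds for two sigma bonds. A weak carbon-sulfur pi bond set against strong new sigma bonds should make the step strongly downhill. The sulfur-oxygen single bond and the ring fusion would hold it short of the most exothermic cycloadditions.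

I fix my terms now: the level is ωB97M-V/def2-TZVP//B3LYP-D3(BJ)/def2-SVP in the gas phase and the energies are given in electronic energy, unless something else is named; a barrier is counted from the separated molecules. For the climb, the calculation gives a barrier in electronic energy above the separated molecules at ωB97M-V/def2-TZVP//B3LYP-D3(BJ)/def2-SVP in the gas phase that comes to 18.0 kcal/mol. The blind forecast of 16.0 kcal/mol for the barrier in electronic energy above the separated molecules at ωB97M-V/def2-TZVP//B3LYP-D3(BJ)/def2-SVP in the gas phase came out 2.0 kcal/mol too low, which counts as a hit. Across the whole step I find a -39.6 kcal/mol reaction energy in electronic energy between the separate, relaxed molecules of the two sides at ωB97M-V/def2-TZVP//B3LYP-D3(BJ)/def2-SVP in the gas phase. The blind forecast of -38.0 kcal/mol for the reaction energy in electronic energy between the separate, relaxed molecules of the two sides at ωB97M-V/def2-TZVP//B3LYP-D3(BJ)/def2-SVP in the gas phase came out 1.6 kcal/mol too high, which counts as a hit.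

Back to the barrier, one kind of energy at a time. Zero-point energy is the vibrational energy that a structure keeps even in its lowest vibrational state. Adding it, I write down a barrier in electronic energy with zero-point energy above the separated molecules at ωB97M-V/def2-TZVP//B3LYP-D3(BJ)/def2-SVP in the gas phase that comes to 19.7 kcal/mol. Enthalpy is next, and here I have a barrier in enthalpy above the separated molecules at ωB97M-V/def2-TZVP//B3LYP-D3(BJ)/def2-SVP in the gas phase that comes to 18.9 kcal/mol. Going from electronic energy to enthalpy at B3LYP-D3(BJ)/def2-SVP in the gas phase moves the barrier, counted from the separated molecules, by 0.9 kcal/mol, which counts as about the same. Then comes free energy, and I commit to a barrier in free energy (harmonic, 1 atm) above the separated molecules at ωB97M-V/def2-TZVP//B3LYP-D3(BJ)/def2-SVP in the gas phase that comes to 32.2 kcal/mol. Going from electronic energy to free energy (harmonic, 1 atm) at B3LYP-D3(BJ)/def2-SVP in the gas phase raises the barrier, counted from the separated molecules, by 14.2 kcal/mol. I turn to the low modes, where the calculation has a barrier in free energy (low modes after Grimme, 1 atm) above the separated molecules at ωB97M-V/def2-TZVP//B3LYP-D3(BJ)/def2-SVP in the gas phase that comes to 32.4 kcal/mol. The standard state is the last thing to change. In the harmonic treatment I now have a barrier in free energy (harmonic, 1 M) above the separated molecules at ωB97M-V/def2-TZVP//B3LYP-D3(BJ)/def2-SVP in the gas phase that comes to 30.3 kcal/mol. With the low modes treated after Grimme, the final entry is a barrier in free energy (low modes after Grimme, 1 M) above the separated molecules at ωB97M-V/def2-TZVP//B3LYP-D3(BJ)/def2-SVP in the gas phase that comes to 30.5 kcal/mol.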